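On seeing the two structures, the forecaster thought of a cycloaddition in which a four-carbon diene would add across one double bond. The structures themselves are quickly described. Partner A is `[CH2:4]=[CH:8][C:2](=[CH2:7])F`, which bears C2, C4, C7 and C8, and partner B is `[CH2:1]=[C:3](F)C(=O)OC`, which bears C1 and C3. In partner A a fluorine stands on the inner carbon C2, and the two terminal methylene carbons are C4 and C7. In partner B the carbon C3 carries a fluorine and the methyl ester group, and C1 is a methylene carbon without substituents. In the product, `COC(=O)[C@:3]1(F)[CH2:4][CH:8]=[C:2](F)[CH2:7][CH2:1]1`, a ring of six carbon atoms has closed. Two bonds form, namely C4-C3 and C7-C1. The bond C8-C2 rises to a double bond. The bonds C4-C8, C2-C7 and C3-C1 each become single as drawn.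

The forecaster reasoned that the ester group would draw electron density out of the double bond of the two-carbon component. It expected the barrier to lie under that of a pair without substituents for this reason. The fluorine on C3 was thought to add some polarisation, and the forecaster judged that this would change the estimate only slightly. The fluorine on C2 was expected to act as a mild donor, which should take a little further off the barrier. On the geometry, the forecaster argued that the two new bonds should be unequal at the saddle point. It expected the bond to the unsubstituted methylene carbon to be the shorter one. The bond to the carbon bearing fluorine and ester should, in the forecaster's view, remain the longer one, since the forecaster thought that developing charge would be stabilised at that carbon. The forecaster inferred that both distances would still be long and that the diene would still be close to flat. It concluded that the transition state should be early.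

The optimised saddle point is an exo arrangement in which the ester carbonyl group is s-cis to the C3-C1 double bond and the reacting atoms form a ring of six atoms. The question of the geometry starts at the substituted end of partner B, where the structure has C4-C3 at 2.45 Å at the transition state. The forecast of 2.47 Å for C4-C3 is 0.02 Å longer than the calculated value and counts as a hit. At the methylene end the same structure has C7-C1 at 2.10 Å. For this second contact, the forecast of 2.10 Å for C7-C1 is exactly the calculated value and counts as a hit. Both bonds go on to ordinary single-bond values, with C4-C3 at 1.53 Å at the product end of the path and C7-C1 at 1.53 Å.

How much bonding do these distances carry? A convention is needed here: by bond order is meant the Wiberg bond order in the IAO basis, by charge the IAO charge, at B3LYP-D3(BJ)/def2-SVP. On that scale the bond order of C7-C1 at the transition state, 0.44, is larger than that of C4-C3, 0.24. The bonds already present in the two partners have moved as well: the diene shows a bond order of 1.58 for C4-C8 at the transition state, a bond order of 1.42 for C2-C7 and a bond order of 1.31 for C8-C2. The double bond of partner B stands at a bond order of 1.43 for C3-C1. Expressed as progress, C4-C3 has made 25% of its change in bond order, and C7-C1 has made 44% of its change in bond order. Over both new bonds, the two forming bonds have made 34% of their change in bond order on average. As to where the saddle point lies on the path, the blind forecast that the transition state would be early holds: the transition state is early.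

Electron flow between the two molecules is the next item: partner A has given up 0.10 e of charge at the transition state, and partner B has taken up 0.10 e of charge at the transition state.

What remains is the energy, and its convention comes before any value: unless something else is named, an energy here is an electronic energy at PBE0-D3(BJ)/def2-TZVP on geometries from B3LYP-D3(BJ)/def2-SVP in the gas phase, and a barrier is counted from the separated molecules. The ring closure comes out with a reaction energy of -51.3 kcal/mol in electronic energy between the separate, relaxed molecules of the two sides at PBE0-D3(BJ)/def2-TZVP//B3LYP-D3(BJ)/def2-SVP in the gas phase. The cost of reaching the saddle point can be divided between the partners, and the electronic distortion energy of partner A at B3LYP-D3(BJ)/def2-SVP in the gas phase, 18.7 kcal/mol, is larger than that of partner B, 10.3 kcal/mol. Against these two costs stands an electronic interaction energy of -15.6 kcal/mol between the two distorted partners at the transition state at B3LYP-D3(BJ)/def2-SVP in the gas phase. On the geometry level itself the calculation yields a barrier of 13.3 kcal/mol in electronic energy above the separated molecules at B3LYP-D3(BJ)/def2-SVP in the gas phase. The single-point treatment on the same geometries leads to a barrier of 13.9 kcal/mol in electronic energy above the separated molecules at PBE0-D3(BJ)/def2-TZVP//B3LYP-D3(BJ)/def2-SVP in the gas phase. The blind forecast of 17.0 kcal/mol for the barrier in electronic energy above the separated molecules at PBE0-D3(BJ)/def2-TZVP//B3LYP-D3(BJ)/def2-SVP in the gas phase lies 3.1 kcal/mol over the calculated value.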